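`CC(=O)[N-:6][N+:3](C)=[CH2:1].OC[C:9]#[CH:4]`

An acetyl group sits on N6 and a methyl group on N3 of the left-hand molecule, and C1 at the other end of that chain is a methylene end: `CC(=O)[N-:6][N+:3](C)=[CH2:1].OC[C:9]#[CH:4]>>CC(=O)[N:6]1[N:3](C)[CH2:1][C:9](CO)=[CH:4]1`. The step drawn here, read from left to right, is a 1,3-dipolar cycloaddition of an azomethine imine to an alkyne.

The azomethine imine `[CH2:1]=[N+:3](C)[N-:6]C(C)=O` carries a formal minus charge on N6 and a formal plus charge on N3, and its C1-N3 bond is drawn double. The reacting ends of its three-atom chain are C1 and N6. The alkyne `[CH:4]#[C:9]CO` has a hydrogen on C4 and a hydroxymethyl group on C9, with a triple bond between these two carbons. The product side holds one molecule, `CC(=O)[N:6]1[CH:4]=[C:9](CO)[CH2:1][N:3]1C`, and it is drawn with no formal charges. Two bonds form. C1-C9 joins the methylene carbon to the alkyne carbon that bears the hydroxymethyl group. N6-C4 joins the acylated nitrogen to the alkyne carbon that bears the hydrogen. C1-N3 drops to a single bond. C9-C4 drops to a double bond. Neither of these two bonds is gone altogether, and no atom leaves either molecule. The product contains a five-membered ring with its two nitrogens side by side.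

Geometries, harmonic frequencies and energies are all computed at B3LYP-D3(BJ)/def2-SVP in the gas phase; the class is one in which two molecules become one; each reaction energy is the difference between the separate, relaxed molecules of the two sides: what the product side has, less what the reactant side has. This step's reaction energy is -66.2 kcal/mol in electronic energy and -61.6 kcal/mol with zero-point energy: a correction of +4.6 kcal/mol. The correction is a change in zero-point energy, the energy that every vibration keeps even at absolute zero: one molecule made from two has more vibrations than the two had together. Whatever the class, over 22,029 computed steps in which two molecules become one, the largest with 28 non-hydrogen atoms, the corrections centre on a median of +4.5 kcal/mol, with four in five between +3.4 kcal/mol and +5.6 kcal/mol; where no class is known, add 4.5 kcal/mol to the electronic reaction energy and keep a margin of 1.1 kcal/mol. That margin comes from the classes counted, most of them cycloadditions, and holds less often outside them. Set apart as this class, 137 counted steps show a median correction of +4.4 kcal/mol, with +4.0 kcal/mol to +4.7 kcal/mol for four in five; the step told here stands inside that range. On a further step of the class the estimate of the reaction energy with zero-point energy is its electronic reaction energy plus 4.4 kcal/mol, give or take 0.4 kcal/mol, as far as that range reaches from the median; what the margin covers is the correction's spread, not the error of a reaction energy. Worked on this step, the rule by the count of molecules gives -61.7 kcal/mol; computed: -61.6 kcal/mol; 0.1 kcal/mol apart, inside the count's margin of 1.1 kcal/mol. The class's rule on this step: -66.2 kcal/mol plus 4.4 kcal/mol gives -61.8 kcal/mol, 0.2 kcal/mol from the computed -61.6 kcal/mol, inside the class's margin of 0.4 kcal/mol; of the two the rule by the count of molecules lands nearer.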